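The trifluoroacetyl member: `O=C(C(F)(F)F)[C:6]1=[CH:4][C:5](=O)[C@@H:9]1F>>O=C(C(F)(F)F)/[C:6]([CH:4]=[C:5]=O)=[CH:9]/F`. The 4-pyridyl member: `O=[C:5]1[CH:4]=[C:6](c2ccncc2)[C@@H:9]1F>>O=[C:5]=[CH:4]/[C:6](c1ccncc1)=[CH:9]\F`. Taken from left to right as drawn, the one reaction is an electrocyclic ring opening of a cyclobutenone to a vinylketene and so is the other.

One group is swapped between the two drawings, and it stands on C6: the trifluoroacetyl member carries a trifluoroacetyl group there, the 4-pyridyl member a 4-pyridyl ring. The left-hand side of each reaction is a four-membered carbon ring. Going round it, C6 is double-bonded to C4, C4 is joined to the ketone carbon C5, C5 to C9, and C9, which bears a fluorine and a hydrogen, closes back onto C6. The right-hand side of each reaction is an open chain with a ketene at its end, and C9 now forms the alkene end of a branch at C6.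

The C5-C9 bond breaks, and with it the ring is gone. C5-C4 rises to a double bond, C6-C9 rises to a double bond, and C4-C6 drops to a single bond.

On both sides the changed group sits directly on C6, an atom whose bonds change, and C6 is next to C9, one end of the broken bond. The atom bonded to C6 is the carbonyl carbon in the trifluoroacetyl member, with the three fluorines further off, and the ring carbon opposite the ring nitrogen in the 4-pyridyl member.

Lower means more negative or less positive, and a lower member is named only where the two differ by more than 1.0 kcal/mol; the same structures, those optimised at B3LYP-D3(BJ)/def2-SVP, are used at both levels; what is compared throughout is the electronic reaction energy in the gas phase; for both members the reaction energy is taken between the reactant and the product, each at its lowest located minimum, right-hand side less left-hand side. The reaction energies at B3LYP-D3(BJ)/def2-SVP are -15.6 kcal/mol (the trifluoroacetyl member) and -3.7 kcal/mol (the 4-pyridyl member), so that the trifluoroacetyl member lies 11.9 kcal/mol lower. At ωB97M-V/def2-TZVP, -10.8 kcal/mol is computed as the reaction energy of the trifluoroacetyl member, -1.3 kcal/mol as that of the 4-pyridyl member, so that the trifluoroacetyl member lies 9.5 kcal/mol lower. Run the 4-pyridyl member's reaction forwards and the trifluoroacetyl member's backwards, on paper: the energy of that exchange is the 4-pyridyl member's reaction energy less the trifluoroacetyl member's. The step from B3LYP-D3(BJ)/def2-SVP to ωB97M-V/def2-TZVP changes the reaction energy of the trifluoroacetyl member by +4.8 kcal/mol and that of the 4-pyridyl member by +2.4 kcal/mol; the difference between the two changes by 2.4 kcal/mol, from +11.9 kcal/mol to +9.5 kcal/mol. For 350 pairs from 307 reactions of the class, a pair's difference changes by a median of 0.8 kcal/mol, against 2.2 kcal/mol for a reaction energy alone, both as sizes; in eight pairs out of ten the change is 1.4 kcal/mol or less; ranking is possible at B3LYP-D3(BJ)/def2-SVP for 259 pairs: at ωB97M-V/def2-TZVP the ranking comes out the same in 214, opposite in none, too close to call in 45; that count includes this pair. On a further pair from this class, take the difference at ωB97M-V/def2-TZVP to be its value at B3LYP-D3(BJ)/def2-SVP: within 1.4 kcal/mol of that value eight times out of ten; in 214 of the 259 ranked pairs the lower member stays the same; one reaction energy alone shifts by 2.2 kcal/mol in the median, at least double the 0.8 kcal/mol of a difference; agreement between the two settings is counted; the accuracy of either level is a separate matter. This pair's own difference changes by 2.4 kcal/mol between the two settings, outside the rule's 1.4 kcal/mol; the trifluoroacetyl member stays the lower member, at B3LYP-D3(BJ)/def2-SVP and at ωB97M-V/def2-TZVP.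

How often such an estimate holds was counted on some computed cases of the class; for further cases it may hold less often.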